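Let us look at what is drawn on the board: `C/[CH:5]=[CH:1]/[CH:9]=[CH2:6].Clc1ccccc1[CH:8]=[O:7]>>C[C@@H:5]1[CH:1]=[CH:9][CH2:6][O:7][C@@H:8]1c1ccccc1Cl`. The diene `[CH2:6]=[CH:9]/[CH:1]=[CH:5]/C` has C5 and C6 as its two ends, and the aldehyde `[O:7]=[CH:8]c1ccccc1Cl` offers C8 and O7. Two bonds form, C5-C8 and C6-O7. In the drawing, C1-C9 rises to a double bond while C5-C1, C9-C6 and C8-O7 each drop to a single bond. The methyl group sits directly on C5, an atom that gains a bond. C8, the other atom of that new bond, carries the ring with its chlorine. In the second member, the diene `[CH2:5]=[CH:1][CH:9]=[CH2:6]` has hydrogen on C5, and the aldehyde stays the same.

From the structures one would expect two effects to compete. The forecaster reasoned that the aldehyde would be the electron-poor partner and the diene the donor. It argued that a methyl group on the diene should raise the donor orbital and improve the orbital match. It expected a penalty as well, from the methyl on C5 and the aryl group on C8 meeting at one forming bond. The forecaster judged that this penalty would be only partly felt at the transition state. The forecaster concluded that the electronic benefit should outweigh it, and that the methyl member would have the lower barrier. It guessed a figure for the gap between the two barriers.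

The level is ωB97M-V/def2-TZVP//B3LYP-D3(BJ)/def2-SVP in the gas phase, the energies are given in electronic energy and a barrier is counted from the separated molecules, unless something else is named. Concerning the order of the two members, the blind forecast that the methyl member would have the lower barrier does not hold: the barrier in electronic energy above the separated molecules at ωB97M-V/def2-TZVP//B3LYP-D3(BJ)/def2-SVP in the gas phase for the hydrogen member, 23.3 kcal/mol, is lower than that for the methyl member, 25.2 kcal/mol. The blind forecast of 1.5 kcal/mol for the gap by which the methyl member would lie below the other, both barriers taken in electronic energy above the separated molecules at ωB97M-V/def2-TZVP//B3LYP-D3(BJ)/def2-SVP in the gas phase, came out 3.4 kcal/mol too large. Counted straight from one member to the other, the barrier in electronic energy above the separated molecules at ωB97M-V/def2-TZVP//B3LYP-D3(BJ)/def2-SVP in the gas phase of the methyl member lies 1.9 kcal/mol above that of the hydrogen member.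

Now we go to the two transition states. Bond orders are Wiberg bond orders in the IAO basis, at B3LYP-D3(BJ)/def2-SVP. How far has C5-C8 come, the bond at the atom that carries the change, and how far C6-O7? We write the methyl member on the left and the hydrogen member on the right. C6-O7 and C5-C8 are about equally far along at the transition state of the methyl member, and C5-C8 and C6-O7 are about equally far along at the transition state of the hydrogen member. Setting the measures of progress beside each other, the two members are about the same in the mean share of their change in bond order that the two forming bonds have made, the share of its change in bond order that C5-C8 has made, the share of its change in bond order that C6-O7 has made and the synchronicity, all at the transition state. Along the path, the transition state is central in both members.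

Where does the step end? Both members close a ring of six atoms, drawn as `C[C@@H]1C=CCO[C@@H]1c1ccccc1Cl` and `Clc1ccccc1[C@H]1CC=CCO1`. Comparing the two ends, the reaction energy in electronic energy between the separate, relaxed molecules of the two sides at ωB97M-V/def2-TZVP//B3LYP-D3(BJ)/def2-SVP in the gas phase for the hydrogen member, -26.5 kcal/mol, is lower than that for the methyl member, -25.3 kcal/mol. One more glance at the barriers closes our board: the barrier in electronic energy above the separated molecules at B3LYP-D3(BJ)/def2-SVP in the gas phase for the hydrogen member, 18.1 kcal/mol, is lower than that for the methyl member, 19.3 kcal/mol.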